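I start with the bonds I have to break, and the drawing names them: `CS[C:10]1=[C:8](C)[C@H:1]2[CH:11]=[CH:3][C@@H:6]1[C:4](=O)[O:5]2>>O=[C:4]=[O:5].CS[c:10]1[cH:6][cH:3][cH:11][cH:1][c:8]1C`. C6-C4 breaks. C1-O5 breaks.

As drawn, from left to right, this step is a retro-Diels-Alder loss of carbon dioxide from the bicyclic adduct of a 2-pyrone and an alkyne.

Now I read the reactant atom by atom. C1 carries O5. O5 is joined to C4, C4 carries the carbonyl oxygen, and C4 is joined to C6. That makes a two-atom ester bridge between C1 and C6. The six-carbon ring runs C1, C11, C3, C6, C10, C8. It holds two double bonds, C3-C11 and C10-C8. C10 bears the methylthio group. C8 bears the methyl group. C1 and C6 are the bridgeheads, and each breaking bond sits on one of them.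

With both bonds cut, the bridge leaves as `O=[C:4]=[O:5]`. O5-C4 rises to a double bond. The ring remains as `CS[c:10]1[cH:6][cH:3][cH:11][cH:1][c:8]1C`, with the methylthio group on C10 and the methyl group on C8, side by side. I count the ring atoms on both sides of the arrow. The same six carbons make the ring in each.

I still need a place for the transition state, a height for it, and the way the two bonds share the change. I take these along the path, from the reactant end onward. For the energies, the level is B3LYP-D3(BJ)/def2-SVP in the gas phase and the energies are given in electronic energy, unless something else is named; a barrier is counted from the minimum at the reactant end of the path. For the bonds, charges are IAO charges and bond orders are Wiberg bond orders in the IAO basis.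

Where does the transition state lie? 33% of the stretch of the path in which the bonds change lies before the transition state. I look at C6-C4 and C1-O5 there. 33% into the stretch of the path in which the bonds change, the electronic energy at B3LYP-D3(BJ)/def2-SVP in the gas phase stands at 13.0 kcal/mol above the minimum at the reactant end of the path; C6-C4 is 1.68 Å long (bond order 0.72), C1-O5 is 1.94 Å long (0.45).

How high is it? The calculation gives a barrier above the minimum at the reactant end of the path, in electronic energy at B3LYP-D3(BJ)/def2-SVP in the gas phase that comes to 13.0 kcal/mol. Beside it stands a barrier above the minimum at the reactant end of the path, in electronic energy at ωB97M-V/def2-TZVP//B3LYP-D3(BJ)/def2-SVP in the gas phase that comes to 18.5 kcal/mol.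

How far have the two breaking bonds moved at that transition state? At the transition state the two breaking bonds stand, on average, at 35% of their change in bond order; under 40% counts as early and over 60% as late, so it is early; the per cent of the stretch measures something else, the place on the way.

C6-C4 joins two carbons. C1-O5 joins carbon to oxygen. Do these two bonds change together or one after the other? Along the path C1-O5 changes before C6-C4.

And where does each bond reach the middle of its change? C1-O5 reaches half of its change at 33% of the stretch of the path in which the bonds change. C6-C4 reaches half of its change at 55% of that stretch. The path runs in one stage.

I go on to C6-C4 and C1-O5 once more. 100% into the stretch of the path in which the bonds change, the electronic energy at B3LYP-D3(BJ)/def2-SVP in the gas phase stands at 28.3 kcal/mol below the minimum at the reactant end of the path; C6-C4 is 2.38 Å long (bond order 0.08), C1-O5 is 2.46 Å long (0.01). From the point at 100% of that stretch the energy has 24.4 kcal/mol yet to fall to the minimum at the product end of the path. The step comes out with a reaction energy between the minima at the two ends of the path, in electronic energy at B3LYP-D3(BJ)/def2-SVP in the gas phase that comes to -52.7 kcal/mol.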